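In `COC(=O)[C@@]1(CO)C[C@@H:8]2[CH:2]=[N:1][C@@:4]1(C)[N:3]=[N:9]2`, C4 carries a methyl group and is bonded to N1, N3 and a quaternary ring carbon, which bears the ester group and a hydroxymethyl group. C8 carries one hydrogen and is bonded to C2, N9 and a ring methylene group, and that methylene links C8 to the quaternary carbon. Double bonds join C2 to N1 and N3 to N9.

The step as drawn is `COC(=O)[C@@]1(CO)C[C@@H:8]2[CH:2]=[N:1][C@@:4]1(C)[N:3]=[N:9]2>>COC(=O)[C@@]1(CO)C[CH:8]=[CH:2][N:1]=[C:4]1C.[N:9]#[N:3]`.

As drawn, from left to right, this step is a retro-Diels-Alder loss of dinitrogen from the bicyclic adduct of an azine and an alkene.

Two bonds break, C4-N3 and N9-C8. C4-N1 rises to a double bond, C8-C2 rises to a double bond, and C2-N1 drops to a single bond. N3-N9 rises to a triple bond and leaves as dinitrogen. What stays behind is a six-membered ring that holds N1.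

From these structures one would expect a pericyclic expulsion of a very stable small molecule. The forecaster thought that the methyl group would stabilise the new carbon-nitrogen double bond at C4. The forecaster reasoned that the conjugation growing in the ring should bring the barrier down. The forecaster argued that the reaction should run downhill because two single bonds to nitrogen would be traded for a nitrogen triple bond and a new conjugated double bond.

How high is the saddle point? Energies are given in electronic energy at ωB97M-V/def2-TZVP//B3LYP-D3(BJ)/def2-SVP in the gas phase, unless something else is named, and a barrier is counted from the reactant at its lowest located minimum.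

Now the barrier of the step itself. The blind forecast of 30.0 kcal/mol for the barrier in electronic energy above the reactant at its lowest located minimum at ωB97M-V/def2-TZVP//B3LYP-D3(BJ)/def2-SVP in the gas phase came out 21.5 kcal/mol too high. The calculation gives a barrier of 8.5 kcal/mol in electronic energy above the reactant at its lowest located minimum at ωB97M-V/def2-TZVP//B3LYP-D3(BJ)/def2-SVP in the gas phase.

Zero-point energy is the vibrational energy that every molecule retains at the bottom of its potential well. With this term included, the step has a barrier of 6.7 kcal/mol in electronic energy with zero-point energy above the reactant at its lowest located minimum at ωB97M-V/def2-TZVP//B3LYP-D3(BJ)/def2-SVP in the gas phase. The thermal terms of enthalpy bring the next value, a barrier of 7.0 kcal/mol in enthalpy above the reactant at its lowest located minimum at ωB97M-V/def2-TZVP//B3LYP-D3(BJ)/def2-SVP in the gas phase. Free energy in the harmonic treatment comes to a barrier of 6.3 kcal/mol in free energy (harmonic, 1 atm) above the reactant at its lowest located minimum at ωB97M-V/def2-TZVP//B3LYP-D3(BJ)/def2-SVP in the gas phase. The treatment of the low modes is the next choice, and it yields a barrier of 6.3 kcal/mol in free energy (low modes after Grimme, 1 atm) above the reactant at its lowest located minimum at ωB97M-V/def2-TZVP//B3LYP-D3(BJ)/def2-SVP in the gas phase. The standard state is the last choice of this kind, with a barrier of 6.3 kcal/mol in free energy (harmonic, 1 M) above the reactant at its lowest located minimum at ωB97M-V/def2-TZVP//B3LYP-D3(BJ)/def2-SVP in the gas phase. For the low-mode treatment, the same change of standard state gives a barrier of 6.3 kcal/mol in free energy (low modes after Grimme, 1 M) above the reactant at its lowest located minimum at ωB97M-V/def2-TZVP//B3LYP-D3(BJ)/def2-SVP in the gas phase.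

The starting point of the count is a separate matter. The path itself begins at a minimum of its own, and from there the climb comes out as a barrier of 9.5 kcal/mol in electronic energy above the minimum at the reactant end of the path at ωB97M-V/def2-TZVP//B3LYP-D3(BJ)/def2-SVP in the gas phase.

Where does the step lead?

The path ends with a -39.1 kcal/mol reaction energy in electronic energy between the minima at the two ends of the path at ωB97M-V/def2-TZVP//B3LYP-D3(BJ)/def2-SVP in the gas phase.

The calculation also has a -38.1 kcal/mol reaction energy in electronic energy between the minima at the two ends of the path at B3LYP-D3(BJ)/def2-SVP in the gas phase.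

The products stand at a -37.1 kcal/mol reaction energy in electronic energy between the separate, relaxed molecules of the two sides at ωB97M-V/def2-TZVP//B3LYP-D3(BJ)/def2-SVP in the gas phase.

The blind forecast of -47.0 kcal/mol for the reaction energy in electronic energy between the separate, relaxed molecules of the two sides at ωB97M-V/def2-TZVP//B3LYP-D3(BJ)/def2-SVP in the gas phase came out 9.9 kcal/mol too low.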